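Start with the drawing of the reactant, `[H]/N=[C:7](/N)[CH2:6][N:9]=[C:2]=O`. The methylene carbon C6 sits between two groups. On one side it carries C7, the carbon of an amidine, which bears an amino group and an imino nitrogen. On the other side it is bonded to N9, the nitrogen of an isocyanate whose carbon is C2, and C2 carries the oxygen at the end of the chain. In the product, `[H]/N=[C:7](/N)[N:9]1[C:2](=O)[CH2:6]1`, C6, C2 and N9 make up a three-membered ring with the carbonyl group at C2, and the amidine carbon C7 now hangs on N9. To get there, the bond C6-C2 forms, the bond C7-N9 forms, and the bond C6-C7 breaks. The amidine group moves from carbon to the neighbouring nitrogen while the small ring closes. The reacting atoms C6, C7, N9 and C2 form a ring of four atoms at the transition state.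

What would one make of this from the structures alone? The forecaster reasoned that the amidine carbon, with its two nitrogen neighbours, could carry positive charge well. It reasoned that C6, once let go, would behave like a carbanion that finds support in the isocyanate. The forecaster pictured the C6-C7 bond stretching at the outset, so that C7 would be caught by N9 only afterwards. The forecaster concluded that the path would therefore fall into two stages, ionisation with ring closure and then migration onto nitrogen. The forecaster argued that a carbon-carbon bond would have to be pulled apart to the point of charge separation, so the climb should be very costly and the transition state should lie late.

Now to the computed path. For what follows, the level is B3LYP-D3(BJ)/def2-SVP in the gas phase and the energies are given in electronic energy, unless something else is named; a barrier is counted from the minimum at the reactant end of the path. Also, the bond orders are of Wiberg's kind, in the IAO basis and the charges are IAO charges.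

The place to look is the top of the climb, where all three changing bonds can be inspected side by side: at 62% of the stretch of the path in which the bonds change the electronic energy at B3LYP-D3(BJ)/def2-SVP in the gas phase is 99.8 kcal/mol above the minimum at the reactant end of the path, with C6-C2 at 1.52 Å (bond order 0.81), C7-N9 at 1.78 Å (0.47), C6-C7 at 1.78 Å (0.55). This top is a barrier in electronic energy above the minimum at the reactant end of the path at B3LYP-D3(BJ)/def2-SVP in the gas phase that comes to 99.8 kcal/mol. Single-point energies on the same geometries give a barrier in electronic energy above the minimum at the reactant end of the path at ωB97M-V/def2-TZVP//B3LYP-D3(BJ)/def2-SVP in the gas phase that comes to 96.3 kcal/mol. On the height of the hill, the blind forecast of 65.0 kcal/mol for the barrier in electronic energy above the minimum at the reactant end of the path at B3LYP-D3(BJ)/def2-SVP in the gas phase came out 34.8 kcal/mol too low.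

Where on the way does this top stand? The blind forecast that the transition state would be late does not hold: judged by how far the bond changes have come, the transition state is central.

Which bond moves when? For the ring-closing bond and the bond to nitrogen, along the path C6-C2 changes before C7-N9. The same ring-closing bond can be set against the one that is given up: along the path C6-C2 changes before C6-C7. As to the breaking bond and the bond to nitrogen, the blind forecast that C6-C7 would change before C7-N9 along the path stays open: the calculation does not settle it.

Is there a pause anywhere between ring closure and migration? The forecast that the path would run in two stages does not hold: the path runs in one stage.

What remains is the product end of the stretch, where the thing to check is how the small ring and the new link from C7 to nitrogen stand: at 99% of the stretch of the path in which the bonds change the electronic energy at B3LYP-D3(BJ)/def2-SVP in the gas phase is 80.0 kcal/mol above the minimum at the reactant end of the path, with C6-C2 at 1.43 Å (bond order 0.97), C7-N9 at 1.49 Å (0.89), C6-C7 at 2.10 Å (0.13).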